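Start at the reactant end of the path, before any bond has started to change: the whole step reads `C[C@H:3]1[C:6](=[O:5])[CH2:4][CH:7]=[C:9]1C(F)(F)F>>C/[CH:3]=[C:9](\C(F)(F)F)[CH:7]=[CH2:4].[C-:6]#[O+:5]`. As drawn, from left to right, this step is a cheletropic loss of carbon monoxide from a cyclic ketone to a diene.

Notes for later, on what sits where. The reactant, `C[C@H:3]1[C:6](=[O:5])[CH2:4][CH:7]=[C:9]1C(F)(F)F`, is a ketone built on a five-membered ring of carbons, with one double bond in the ring besides the carbonyl group. Now by labels, going round the ring. C6 is the carbonyl carbon: it has its double bond to O5 and single bonds to C3 on one side and C4 on the other. C6 carries nothing else. C3 carries a methyl group and one hydrogen, and it is the stereocentre of the molecule. C4 is a plain methylene carbon with two hydrogens. C7 has one hydrogen and is joined to C4. C9 carries the trifluoromethyl group and is joined to C3, and the ring double bond is C9-C7.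

Keep the two neighbours of the carbonyl carbon apart, as they differ as drawn: C3 bears the methyl group and has the trifluoromethyl carbon C9 next door, whereas C4 bears only hydrogens and has C7 next door.

Now the bonds, one at a time. C3-C6 breaks. C4-C6 breaks. These are the two bonds that go, and they are the two single bonds holding C6 in the ring. C6 and O5 leave as a pair, as carbon monoxide, `[C-:6]#[O+:5]`, and C6-O5 rises to a triple bond. The four remaining ring carbons stay joined as an open chain running C3, C9, C7, C4. Along that chain, C3-C9 rises to a double bond, C7-C4 rises to a double bond, and C9-C7 drops to a single bond. That is six bonds touched in one step: two broken and four changing order. Every substituent stays on its carbon. The organic product is the diene `[CH2:4]=[CH:7]/[C:9](=[CH:3]/C)C(F)(F)F`, with the methyl group on C3, the trifluoromethyl group on C9, one hydrogen on C7 and the methylene end at C4.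

How far a bond has come means the share that it has made of its change in Wiberg bond order between the path's two ends; energies are electronic, at B3LYP-D3(BJ)/def2-SVP, in the gas phase, counted from the minimum at the reactant end of the path. 52.1 kcal/mol up to the saddle point, +29.8 kcal/mol from end to end of the path. The saddle point in numbers: C3-C6 2.11 Å (bond order 0.40) and C4-C6 2.16 Å (bond order 0.38). There the two breaking bonds have come 59% of their way on the mean; in its class, 333 steps computed alike, the median is 58% and eight of ten lie between 56% and 60%: this step lies at the upper edge of that span, within a point of its end. Up to a reaction energy of +28.4 kcal/mol, their median, these steps make up the less uphill half, with saddle points at a median of 57%; the other half at 58%: within a point of each other: in this class the two halves do not part; this step is of the more uphill half. From class to class: of the 87 classes computed alike, the third whose median reaction energies are the most downhill (-107.9 kcal/mol to -31.5 kcal/mol) has its classes' saddle points at a median of 27%, the middle third 39%, the third at the uphill end (-9.5 kcal/mol to +39.7 kcal/mol) 51%; this step's class, at +28.4 kcal/mol, is of the last third; for related steps textbooks know this direction, the more downhill the earlier the saddle point, as the Hammond postulate. Eight of ten or more of the steps of this step's class keep within 2 points of its median; allow for as much on a next step of the class.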